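Trifluoroacetyl member: `C/[N:9]=[N+:5](\C)[N-:2]C(=O)C(F)(F)F.C/[CH:3]=[CH:8]/OC(F)(F)F>>C[N:9]1[N:5](C)[N:2](C(=O)C(F)(F)F)[C@H:8](OC(F)(F)F)[C@H:3]1C`. Acetyl member: `CC(=O)[N-:2]/[N+:5](C)=[N:9]/C.C/[CH:3]=[CH:8]/OC(F)(F)F>>CC(=O)[N:2]1[N:5](C)[N:9](C)[C@H:3](C)[C@H:8]1OC(F)(F)F`.

As drawn, from left to right, either reaction is a 1,3-dipolar cycloaddition of an azimine to an alkene.

The single change between the two: the group on N2 is trifluoroacetyl in the trifluoroacetyl member and acetyl in the acetyl member. The rest of the drawings is shared. Each group is joined to N2 through its carbonyl carbon, and the two differ at the carbon beyond it, which carries three fluorines in one and three hydrogens in the other. The azimine is a chain of three nitrogens, N9, N5 and N2. N9 bears a methyl group and is double-bonded to N5; N5 bears a methyl group and the formal positive charge; N2 bears the formal negative charge. The alkene is the same molecule in both members: C3 carries a methyl group, C8 carries a trifluoromethoxy group, and C3-C8 is the double bond. In both members two new bonds form, N9-C3 and N2-C8, and N2, the atom with the changed group, is thus itself one end of a new bond. No bond breaks; C3-C8 drops to a single bond, and N9-N5 drops to a single bond. Each product is a triazolidine, a five-membered ring of N9, N5, N2, C8 and C3 with no formal charges, and the changed group stays on N2.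

The barriers are given in electronic energy, in the gas phase; a gap is called only where it is larger than 1.0 kcal/mol; no structure is optimised anew for either level: the geometries are those of B3LYP-D3(BJ)/def2-SVP; for either member a barrier is the height above the separated molecules.

For the trifluoroacetyl member the barrier at M06-2X/def2-TZVP is 10.7 kcal/mol, for the acetyl member it is 9.5 kcal/mol; the acetyl member's is the lower by 1.2 kcal/mol.

At ωB97M-V/def2-TZVP the barrier is 9.0 kcal/mol for the trifluoroacetyl member and 8.0 kcal/mol for the acetyl member; the gap, 1.0 kcal/mol, is too close to call.

The change from M06-2X/def2-TZVP to ωB97M-V/def2-TZVP moves the trifluoroacetyl member's barrier by -1.7 kcal/mol and the acetyl member's by -1.5 kcal/mol; with its sign, as the acetyl member's barrier less the trifluoroacetyl member's, the gap reads -1.2 kcal/mol and then -1.0 kcal/mol: a move of 0.2 kcal/mol.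

Among 210 counted pairs that 168 reactions of the class form, the sizes of the moves have these medians: 0.5 kcal/mol for a barrier, 0.2 kcal/mol for a gap; for eight of ten gaps the move is 0.5 kcal/mol or less; taken over the 139 pairs whose gap is called at M06-2X/def2-TZVP: the same order at ωB97M-V/def2-TZVP in 128, the other order in none, too close to call in 11; this pair is among those counted.

With a further pair of the class in view, the gap at M06-2X/def2-TZVP carries over to ωB97M-V/def2-TZVP as it is, within 0.5 kcal/mol in eight cases of ten; against a gap's 0.2 kcal/mol, a barrier's own median move is 0.5 kcal/mol: twice as much or more; the 0.5 kcal/mol comes from the spread of the gaps' moves and says nothing of the error of either level.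

The gap of this pair moves by 0.2 kcal/mol, which lies within the 0.5 kcal/mol that covers eight cases of ten; the pair's order, called at M06-2X/def2-TZVP, comes too close to call at ωB97M-V/def2-TZVP.

How often such an estimate holds was counted on some computed cases of the class; for further cases it may hold less often.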